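Which bonds have to be made and broken in `c1ccc(O[C:5]([CH:4]=[C:2]=[O:1])=[O:10])cc1.C[C:9](C(F)F)=[O:3]>>C[C@:9]1(C(F)F)[O:10][C:5](Oc2ccccc2)=[CH:4][C:2](=[O:1])[O:3]1`?

Two bonds have to be made, O10-C9 and C2-O3. Breaking here means three double bonds going to single bonds, while one single bond becomes a double bond. As drawn, from left to right, this step is a [4+2] cycloaddition of an alpha-oxoketene with a carbonyl compound to a 1,3-dioxin-4-one.

Take the partners one at a time. The molecule `[O:1]=[C:2]=[CH:4][C:5](=[O:10])Oc1ccccc1` is a phenyl ester: C5 carries the oxygen that leads to the phenyl ring, and it is doubly bound to its carbonyl oxygen, O10. C5 is also joined to C4, a carbon with one hydrogen. C4 is doubly bound to C2, the ketene carbon, and C2 is doubly bound to O1. The other partner, `C[C:9](=[O:3])C(F)F`, is a ketone: C9 carries a methyl group and a difluoromethyl group and is doubly bound to O3.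

The chain O10, C5, C4, C2 supplies four atoms, and the ketone supplies the two atoms C9 and O3. O10-C9 forms between the ester's carbonyl oxygen and the ketone carbon. C2-O3 is the new bond between the ketene carbon and the ketone oxygen. C9-O3 drops to a single bond, and so do O10-C5 and C4-C2, while C5-C4 rises to a double bond.

The product `C[C@@:9]1(C(F)F)[O:3][C:2](=[O:1])[CH:4]=[C:5](Oc2ccccc2)[O:10]1` has a new ring of six atoms: C9, O10, C5, C4, C2, O3. C9 now bears two ring oxygens, the methyl group and the difluoromethyl group, and it is a stereocentre as drawn. C5 bears the phenoxy group, C4 keeps its hydrogen, and C2 bears O1 as a ring carbonyl.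

Gas phase, electronic energies, barriers from the complex of the two partners; the geometries come from B3LYP-D3(BJ)/def2-SVP. Counted from the separated molecules this step's barrier at M06-2X/def2-TZVP is 7.1 kcal/mol: the two first bind to a complex 5.4 kcal/mol below them, and it is from that complex that the climb to the saddle point starts; so the barriers here count from it. This step's barrier reads 12.5 kcal/mol at M06-2X/def2-TZVP and 10.9 kcal/mol at ωB97M-V/def2-TZVP, a move by -1.6 kcal/mol. The 248 steps of its class computed alike show -1.1 kcal/mol in the median for that change, eight of ten between -1.5 kcal/mol and -0.7 kcal/mol: this step lies under the lower end of that span. The barrier at M06-2X/def2-TZVP with the class's median added came within 0.4 kcal/mol of the barrier at ωB97M-V/def2-TZVP in eight of ten or more of these steps: allow for as much on a next step of the class. For this step the sum did not come within the allowance: 11.4 kcal/mol, 0.5 kcal/mol from its barrier at ωB97M-V/def2-TZVP; taken as it is, the barrier at M06-2X/def2-TZVP misses that at ωB97M-V/def2-TZVP by 1.6 kcal/mol; this step is one of the 248 steps counted.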